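Start with the groups on and beside the reacting atoms, and keep the drawing in front of you: `O=c1o[cH:1][c:3](-c2ccccc2)[cH:4][cH:9]1.CS[C:8]#[CH:7]>>CS[C:8]1=[CH:7][C@@H:1]2OC(=O)[C@H:9]1[CH:4]=[C:3]2c1ccccc1`.

The step drawn here, read from left to right, is a Diels-Alder reaction of a 2-pyrone with an alkyne.

What do you find in the pyrone, `O=c1[cH:9][cH:4][c:3](-c2ccccc2)[cH:1]o1`? Its six-membered ring holds one oxygen and a carbonyl carbon. C1 is bonded to that ring oxygen and carries one hydrogen. C9 is bonded to the carbonyl carbon and also carries one hydrogen. A phenyl group stands on C3, the neighbour of C1, and C4, with its hydrogen, lies between C3 and C9.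

And the alkyne, `[CH:7]#[C:8]SC`? You have two carbons joined by a triple bond: C8 carries a sulfur atom with a methyl group on it, and C7 carries one hydrogen.

Now turn to the product, `CS[C:8]1=[CH:7][C@@H:1]2OC(=O)[C@H:9]1[CH:4]=[C:3]2c1ccccc1`. Which bonds are new? C9-C8 forms, and C1-C7 forms. Which bonds are gone? None of the drawn bonds breaks; what you see elsewhere are changes of bond order. Write the pyrone with alternating bonds and you have double bonds at C3-C1 and C9-C4. C3-C1 drops to a single bond, C9-C4 drops to a single bond, and C4-C3 rises to a double bond. The triple bond C8-C7 is drawn double in the product. C1 and C9 are the bridgeheads of a bicyclic skeleton with three bridges of two atoms each: C7 and C8, C3 and C4, and the ring oxygen with the carbonyl carbon.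

Each reaction energy is taken between the separate, relaxed molecules of the two sides; all energies are electronic energies in the gas phase; both levels are run on one set of geometries, from B3LYP-D3(BJ)/def2-SVP.

This step's reaction energy is -33.2 kcal/mol at B3LYP/def2-SVP and -42.3 kcal/mol at B3LYP-D3(BJ)/def2-SVP; the shift is -9.1 kcal/mol.

For this class (389 counted steps), the shift has its median at -9.0 kcal/mol; -10.6 kcal/mol to -7.8 kcal/mol holds eight of ten; this step is among those counted and lies inside that span.

As to a further step of the class, the class's rule gives that step's reaction energy at B3LYP-D3(BJ)/def2-SVP as the one at B3LYP/def2-SVP less 9.0 kcal/mol, allowing 1.6 kcal/mol, that span's farthest reach from its median; such a margin covers the move from one level to the other and says nothing of the error left at the second.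

Applied to this step, the rule turns -33.2 kcal/mol into -42.2 kcal/mol (less 9.0 kcal/mol); at B3LYP-D3(BJ)/def2-SVP the calculation gives -42.3 kcal/mol; the two values lie 0.1 kcal/mol apart, inside the margin.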